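`C[C:6]1=[C:7](c2cccc(F)c2)[C@@H:5]2CC[C@H:2]1[C:3]2=[O:8]>>C[C:6]1=[CH:2]CC[CH:5]=[C:7]1c1cccc(F)c1.[C-:3]#[O+:8]`

`C[C:6]1=[C:7](c2ccc(Cl)cc2)[C@H:5]2CC[C@@H:2]1[C:3]2=[O:8]>>C[C:6]1=[CH:2]CC[CH:5]=[C:7]1c1ccc(Cl)cc1.[C-:3]#[O+:8]`

The two reactions drawn here belong to one class: read from left to right, each is a cheletropic loss of carbon monoxide from a cyclic ketone to a diene.

One group separates the two structures, the aryl ring on C7: the 3-fluorophenyl member has a phenyl ring with fluorine meta to its bond to C7, and the 4-chlorophenyl member has a phenyl ring with chlorine para to that bond. Each reactant is a bridged bicyclic ketone, a six-membered carbon ring spanned by one carbonyl carbon. In labels, C5 and C2 are the bridgehead carbons, each carrying one hydrogen. C3 is the carbonyl carbon bonded to both, with O8 on it. C5 and C2 are also linked through two methylene carbons, and through the double bond between C7 and C6, with C5 bonded to C7 and C2 bonded to C6. C6 carries a methyl group.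

In both members, C5-C3 and C2-C3 break, and no bond forms between atoms that were unbonded. C3-O8 rises to a triple bond. In the remaining ring, C5-C7 rises to a double bond, C6-C2 rises to a double bond, and C7-C6 drops to a single bond. The products are carbon monoxide and a cyclohexadiene with the methyl group on C6 and the aryl ring on C7.

The changed ring sits on C7, an atom bonded directly to C5, which loses its bond to C3. C7 is also an end of C5-C7 and of C7-C6. The halogen stands out on the phenyl ring, on no reacting atom.

The zero of both barriers is the reactant at its lowest located minimum; the numbers compared are electronic energies in the gas phase; a gap is called only where it is larger than 1.0 kcal/mol; the energies at both levels rest on the geometries optimised at B3LYP-D3(BJ)/def2-SVP.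

The 3-fluorophenyl member's barrier stands at 36.5 kcal/mol and the 4-chlorophenyl member's at 37.6 kcal/mol at B3LYP-D3(BJ)/def2-SVP; the gap is 1.1 kcal/mol, and the lower barrier is the 3-fluorophenyl member's.

At B3LYP-D3(BJ)/def2-TZVP the barrier is 33.5 kcal/mol for the 3-fluorophenyl member and 34.7 kcal/mol for the 4-chlorophenyl member; the 3-fluorophenyl member's is the lower by 1.2 kcal/mol.

The 3-fluorophenyl member's barrier moves by -3.0 kcal/mol from B3LYP-D3(BJ)/def2-SVP to B3LYP-D3(BJ)/def2-TZVP, the 4-chlorophenyl member's by -2.9 kcal/mol; the gap between the two, counted as the 4-chlorophenyl member's barrier less the 3-fluorophenyl member's, changes from +1.1 kcal/mol to +1.2 kcal/mol, by 0.1 kcal/mol.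

With 320 pairs of 264 reactions of this class counted, the median size of a barrier's move is 3.4 kcal/mol, that of a gap's move 0.2 kcal/mol; 0.5 kcal/mol or less holds for eight of ten gaps; among the 131 pairs with a called gap at B3LYP-D3(BJ)/def2-SVP the order is the same at B3LYP-D3(BJ)/def2-TZVP for 107, the other way round for none and too close to call for 24; the count holds this pair too.

Where a further pair of the class comes in, what the gap is at B3LYP-D3(BJ)/def2-SVP serves as the estimate at B3LYP-D3(BJ)/def2-TZVP, and 0.5 kcal/mol is what eight of ten keep within; a single barrier is another matter: its median move, 3.4 kcal/mol, is at least twice the gap's, 0.2 kcal/mol; none of these numbers says how accurate either level is.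

Worked on this pair: a move of 0.1 kcal/mol, within the 0.5 kcal/mol that eight of ten keep; and the order stands: the lower barrier is the 3-fluorophenyl member's at B3LYP-D3(BJ)/def2-SVP and at B3LYP-D3(BJ)/def2-TZVP.

How often such an estimate holds was counted on some computed cases of the class; for further cases it may hold less often.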